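`N#CC[N:9]=[N+:7]=[N-:2].CCO[C:1]1=[CH:3]CCC1`

The single change between the two reactions is the group on N9 of the azide: the cyanomethyl member starts from `N#CCN=[N+]=[N-]`, the methyl member from `CN=[N+]=[N-]`, and both azides meet the same partner, `CCOC1=CCCC1`. For the cyanomethyl member the reaction as drawn is `N#CC[N:9]=[N+:7]=[N-:2].CCO[C:1]1=[CH:3]CCC1>>CCO[C@:1]12CCC[C@H:3]1[N:2]=[N:7][N:9]2CC#N`. The labels show what has to happen. N9 bonds to C1, the ring carbon that bears the ethoxy group, and N2, at the other end of the azide, bonds to C3, the ring carbon next to C1. Two bonds form, N9-C1 and N2-C3, and a new ring of five atoms closes on the cyclopentane ring. C1-C3 drops to a single bond, and N9-N7 drops to a single bond as well. The varied group therefore stands directly on a reacting atom, one that gains a bond. This raises several questions. How high is the barrier in each member? Does the group on N9 touch the bond that N9 itself makes, the bond at the other end of the azide, or both? How evenly do the two new bonds grow, and where does the step end?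

The barrier comes before the bonds, and unless something else is named, an energy here is an electronic energy at ωB97M-V/def2-TZVP on geometries from B3LYP-D3(BJ)/def2-SVP in the gas phase and a barrier is counted from the separated molecules. For this pair, from the cyanomethyl member to the methyl member the barrier in electronic energy above the separated molecules at ωB97M-V/def2-TZVP//B3LYP-D3(BJ)/def2-SVP in the gas phase goes up by 5.7 kcal/mol, from 14.7 kcal/mol to 20.4 kcal/mol.

The transition states come next, and bond orders are Wiberg bond orders in the IAO basis, at B3LYP-D3(BJ)/def2-SVP. The bond to ask about at the outset is N9-C1, the one made by the atom that carries the group. In the calculation, N9-C1 has covered 19% of the way to its product bond order at the transition state of the cyanomethyl member, and N9-C1 has covered 24% of the way to its product bond order at the transition state of the methyl member. Then comes N2-C3, at the other end of the azide. Here N2-C3 is further along than N9-C1 at the transition state of the cyanomethyl member, and at the transition state of the methyl member, N2-C3 is further along than N9-C1. Set side by side, the two members are about the same in the mean share of their change in bond order that the two forming bonds have made and the share of its change in bond order that N2-C3 has made, all at the transition state.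

How evenly do the two bonds change within each member? Computed for both structures, the synchronicity at the transition state of the methyl member, 0.73, is larger than that at the transition state of the cyanomethyl member, 0.62. As for the place of the saddle point on the path, the transition state is early in both members.

The step ends in the bicyclic products `CCO[C@]12CCC[C@H]1N=NN2CC#N` and `CCO[C@]12CCC[C@H]1N=NN2C`. Between these ends and their starting molecules, the reaction energy in electronic energy between the separate, relaxed molecules of the two sides at ωB97M-V/def2-TZVP//B3LYP-D3(BJ)/def2-SVP in the gas phase for the cyanomethyl member, -36.6 kcal/mol, is lower than that for the methyl member, -34.7 kcal/mol.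

Beside the barriers named above stands a second pair, and the barrier in electronic energy above the separated molecules at B3LYP-D3(BJ)/def2-SVP in the gas phase for the cyanomethyl member, 7.0 kcal/mol, is lower than that for the methyl member, 12.9 kcal/mol.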